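`CC(=O)OC[N+:8]([B-:9](F)(F)[CH2:3][CH:7]=[CH2:1])=[CH2:2]`

C1-C2 has to be made and C3-B9 has to be broken, in the reaction as drawn: `CC(=O)OC[N+:8]([B-:9](F)(F)[CH2:3][CH:7]=[CH2:1])=[CH2:2]>>CC(=O)OC[N:8]([B:9](F)F)[CH2:2][CH2:1][CH:7]=[CH2:3]`. As drawn, from left to right, this step is a transfer of the allyl group from boron to the imine carbon within the adduct of an allylborane with an imine, over a ring of six, giving an aminoborane. What do you have on the left? You have one molecule, with B9 bonded to N8. B9 bears two fluorines and the allyl chain, which is attached through C3 and runs on through C7 to C1, with the double bond drawn between C7 and C1. Where are the formal charges? The minus stands on B9 and the plus on N8. Besides B9, N8 carries an acetoxymethyl group and C2, a methylene end joined to it by a double bond. Which other bonds change as drawn? C7-C3 rises to a double bond, C1-C7 drops to a single bond, and N8-C2 drops to a single bond. What is new in the product? The new C1-C2 bond gives N8 a four-carbon chain, C3 is now its methylene end, both formal charges are gone, and B9 bears only N8 and its two fluorines. Gas phase, electronic energies, barriers from the reactant at its lowest located minimum; the geometries come from B3LYP-D3(BJ)/def2-SVP. The path computed for this step runs through the boat saddle point. 10.0 kcal/mol at B3LYP-D3(BJ)/def2-SVP, 11.1 kcal/mol at B3LYP-D3(BJ)/def2-TZVP: this step's barrier moves by +1.1 kcal/mol between the two. In its class 192 steps are computed alike, median move +1.4 kcal/mol; eight of ten moves range from +1.0 kcal/mol to +1.9 kcal/mol: this step lies inside that span. For a next step computed alike, put the B3LYP-D3(BJ)/def2-TZVP barrier at the B3LYP-D3(BJ)/def2-SVP barrier plus the class's median, allowance 0.5 kcal/mol: in eight of ten cases or more a counted step stayed within the allowance. By themselves this step's two barriers differ by 1.1 kcal/mol; the sum with the median, 11.4 kcal/mol, is 0.3 kcal/mol off, within the allowance. The 192 steps counted include this step.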